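What has to happen to the atoms before any energy is worth asking for? In `CO[C@H]1[CH2:1][C@H:9]1[CH2:2][OH:7]` three bonds have to go: C1-H1 breaks, C9-C2 breaks, and O7-H7 breaks. One bond is new: H1-H7 forms. Beside these, C1-C9 rises to a double bond and C2-O7 rises to a double bond. Written out whole, the step is `CO[C@H]1[CH2:1][C@H:9]1[CH2:2][OH:7]>>COC1[CH:1]=[CH:9]1.[O:7]=[CH2:2].[H][H]`.

What leaves, and what stays? The hydroxymethyl arm on C9 departs as `[CH2:2]=[O:7]`. The hydrogen of the hydroxyl group and a hydrogen of the ring methylene pair up as `[H][H]`. The three-membered carbon ring keeps its methoxy group and ends as `COC1[CH:1]=[CH:9]1`. At the saddle point the reacting atoms form a ring of six atoms: C1, H1, H7, O7, C2 and C9.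

Now the questions that the drawing leaves open. How high is the climb to this saddle point? How does the number move when the same structures are handed to another level of theory? What do the products cost against the starting alcohol?

A barrier means something only once its convention is fixed. For everything below, the level is B3LYP-D3(BJ)/def2-SVP in the gas phase and the energies are given in electronic energy, unless something else is named; a barrier is counted from the minimum at the reactant end of the path.

The sceptic asks for the barrier from every level at hand, and the calculation gives them side by side: with the saddle point and the minima on both sides kept as optimised at B3LYP-D3(BJ)/def2-SVP, the barrier in electronic energy above the minimum at the reactant end of the path in the gas phase comes to 101.9 kcal/mol at B3LYP/def2-SVP, 106.4 kcal/mol at M06-2X/def2-TZVP, 107.0 kcal/mol at ωB97M-V/def2-TZVP and 100.4 kcal/mol at B3LYP-D3(BJ)/def2-SVP.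

The reaction energies come next, taken in the same order of levels. The calculation gives a reaction energy of 72.9 kcal/mol in electronic energy between the minima at the two ends of the path at B3LYP/def2-SVP//B3LYP-D3(BJ)/def2-SVP in the gas phase. The calculation with the second functional gives a reaction energy of 74.8 kcal/mol in electronic energy between the minima at the two ends of the path at M06-2X/def2-TZVP//B3LYP-D3(BJ)/def2-SVP in the gas phase. With the third functional the calculation gives a reaction energy of 74.9 kcal/mol in electronic energy between the minima at the two ends of the path at ωB97M-V/def2-TZVP//B3LYP-D3(BJ)/def2-SVP in the gas phase. The list closes with a reaction energy of 74.4 kcal/mol in electronic energy between the minima at the two ends of the path at B3LYP-D3(BJ)/def2-SVP in the gas phase.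

How does each change of level move the barrier? According to the calculation, going from B3LYP-D3(BJ)/def2-SVP to B3LYP/def2-SVP//B3LYP-D3(BJ)/def2-SVP, in electronic energy in the gas phase, raises the barrier, counted from the minimum at the reactant end of the path, by 1.5 kcal/mol. For the second functional the calculation finds that going from B3LYP-D3(BJ)/def2-SVP to M06-2X/def2-TZVP//B3LYP-D3(BJ)/def2-SVP, in electronic energy in the gas phase, raises the barrier, counted from the minimum at the reactant end of the path, by 5.9 kcal/mol. For the third the calculation finds that going from B3LYP-D3(BJ)/def2-SVP to ωB97M-V/def2-TZVP//B3LYP-D3(BJ)/def2-SVP, in electronic energy in the gas phase, raises the barrier, counted from the minimum at the reactant end of the path, by 6.5 kcal/mol.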